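The reactant `CC1CCC[C:6](=[O+:9][O-:1])CCC1` is built on an eight-membered carbon ring that bears one methyl group. C6 is a ring carbon with a methylene group on each side, and its double bond leads out of the ring to O9. O9 bears the positive formal charge and carries O1, which bears the negative one. The methyl group stands on the ring carbon three methylene groups away from C6 in either direction.

What has to change to reach the product? The step is `CC1CCC[C:6](=[O+:9][O-:1])CCC1>>CC1CCC[C:6]2(CCC1)[O:9][O:1]2`. As drawn, from left to right, this step is a closure of a carbonyl oxide to a dioxirane. The new bond is C6-O1, and C6-O9 drops to a single bond. Both formal charges are gone in the product `CC1CCCC2(CCC1)OO2`, which holds a three-membered ring of one carbon and two oxygen atoms.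

The reactant, the saddle point and the product were optimised at B3LYP-D3(BJ)/def2-SVP, and every other level is a single point on those geometries. How high is the barrier to this step, and how far does that number differ from level to level? How far does the reaction energy differ? The level is B3LYP-D3(BJ)/def2-SVP in the gas phase, the energies are given in electronic energy and a barrier is counted from the reactant at its lowest located minimum, unless something else is named.

Start with the shifts. The first change exchanges the basis set alone. Going from B3LYP-D3(BJ)/def2-SVP to B3LYP-D3(BJ)/def2-TZVP//B3LYP-D3(BJ)/def2-SVP, in electronic energy in the gas phase, lowers the barrier, counted from the reactant at its lowest located minimum, by 1.8 kcal/mol. Two levels then share another method, one basis set after the other. Going from B3LYP-D3(BJ)/def2-SVP to M06-2X/6-311+G(d,p)//B3LYP-D3(BJ)/def2-SVP, in electronic energy in the gas phase, lowers the barrier, counted from the reactant at its lowest located minimum, by 1.2 kcal/mol. Going from B3LYP-D3(BJ)/def2-SVP to M06-2X/def2-TZVP//B3LYP-D3(BJ)/def2-SVP, in electronic energy in the gas phase, lowers the barrier, counted from the reactant at its lowest located minimum, by 1.1 kcal/mol. One further method remains. Going from B3LYP-D3(BJ)/def2-SVP to ωB97X-D/6-311+G(d,p)//B3LYP-D3(BJ)/def2-SVP, in electronic energy in the gas phase, moves the barrier, counted from the reactant at its lowest located minimum, by 0.7 kcal/mol: the two values count as about the same.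

How high, then, is the barrier at each level? On the geometries optimised at B3LYP-D3(BJ)/def2-SVP, the saddle point's and those of the minima on both sides, the barrier in electronic energy above the reactant at its lowest located minimum in the gas phase comes to 30.2 kcal/mol at B3LYP-D3(BJ)/def2-SVP, 28.4 kcal/mol at B3LYP-D3(BJ)/def2-TZVP, 29.0 kcal/mol at M06-2X/6-311+G(d,p), 29.1 kcal/mol at M06-2X/def2-TZVP and 29.5 kcal/mol at ωB97X-D/6-311+G(d,p).

What separates the product from the reactant at the same levels? The geometry's own level comes first, with a reaction energy that comes to -17.7 kcal/mol in electronic energy between the reactant and the product, each at its lowest located minimum at B3LYP-D3(BJ)/def2-SVP in the gas phase. The exchange of basis set brings a reaction energy that comes to -15.1 kcal/mol in electronic energy between the reactant and the product, each at its lowest located minimum at B3LYP-D3(BJ)/def2-TZVP//B3LYP-D3(BJ)/def2-SVP in the gas phase. The next method opens with a reaction energy that comes to -22.5 kcal/mol in electronic energy between the reactant and the product, each at its lowest located minimum at M06-2X/6-311+G(d,p)//B3LYP-D3(BJ)/def2-SVP in the gas phase. Its second basis set brings a reaction energy that comes to -23.0 kcal/mol in electronic energy between the reactant and the product, each at its lowest located minimum at M06-2X/def2-TZVP//B3LYP-D3(BJ)/def2-SVP in the gas phase. The series closes with a reaction energy that comes to -18.5 kcal/mol in electronic energy between the reactant and the product, each at its lowest located minimum at ωB97X-D/6-311+G(d,p)//B3LYP-D3(BJ)/def2-SVP in the gas phase.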